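`CC(=O)[N-:1]/[N+:5](C)=[N:8]/C.CO[C:3](C)=[CH2:7]`

Which bonds have to be made and broken? You read N8-C3 and N1-C7 as the new ones off `CC(=O)[N-:1]/[N+:5](C)=[N:8]/C.CO[C:3](C)=[CH2:7]>>CO[C@@:3]1(C)[N:8](C)[N:5](C)[N:1](C(C)=O)[CH2:7]1`. As drawn, from left to right, this step is a 1,3-dipolar cycloaddition of an azimine to an alkene. What do you have on the left? `C/[N:8]=[N+:5](\C)[N-:1]C(C)=O` is a chain of three nitrogens: N1 carries the acetyl group and the formal negative charge, the middle atom N5 carries a methyl group and the formal positive charge, and N8 carries a methyl group. Its partner `[CH2:7]=[C:3](C)OC` is an alkene with two different ends: C3 carries a methoxy group and a methyl group, and C7 is a methylene end. What stands on the right? `CO[C@:3]1(C)[CH2:7][N:1](C(C)=O)[N:5](C)[N:8]1C` is one neutral molecule, built on a five-membered ring of C3, N8, N5, N1 and C7. Which end of the chain meets which end of the alkene? The methyl-bearing N8 binds C3, and the acetyl-bearing N1 binds C7. What happens to the two double bonds at the reacting atoms? N8-N5 drops to a single bond, and C3-C7 drops to a single bond. Where are the formal charges on the right? N1 and N5 carry none. As drawn, C3 is now a stereocentre, with the methoxy group and the methyl group on it beside N8 and C7. Electronic energies in the gas phase are used throughout; only the level of the energy changes: the geometries are those of B3LYP-D3(BJ)/def2-SVP; each reaction energy is taken between the separate, relaxed molecules of the two sides. From B3LYP-D3(BJ)/def2-SVP to B3LYP-D3(BJ)/def2-TZVP this step's reaction energy goes from -42.2 kcal/mol to -31.5 kcal/mol; the shift is +10.7 kcal/mol. Within the class, over 232 counted steps, the same change of level shifts the reaction energy by +10.0 kcal/mol in the median, by +8.5 kcal/mol to +11.5 kcal/mol in eight of ten; among those counted, this step lies inside that span. Given a further step of the class, the class's rule gives its reaction energy at B3LYP-D3(BJ)/def2-TZVP as the one at B3LYP-D3(BJ)/def2-SVP plus 10.0 kcal/mol, with a margin of 1.5 kcal/mol, that span's farthest reach from its median; such a margin covers the move from one level to the other and says nothing of the error left at the second. On this step: -42.2 kcal/mol plus 10.0 kcal/mol gives -32.2 kcal/mol; the calculation at B3LYP-D3(BJ)/def2-TZVP has -31.5 kcal/mol, 0.7 kcal/mol away, inside the margin. With the geometries unchanged, a better level, ωB97M-V/def2-TZVP, gives this step a reaction energy of -44.0 kcal/mol.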